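`C[C@H:8]1[CH:9]=[C:4](c2ccc(C#N)cc2)[CH2:5][C:1]1=[O:7]>>C/[CH:8]=[CH:9]/[C:4](c1ccc(C#N)cc1)=[CH2:5].[C-:1]#[O+:7]`

`C[C@H:8]1[CH:9]=[C:4](C=O)[CH2:5][C:1]1=[O:7]>>C/[CH:8]=[CH:9]/[C:4](C=O)=[CH2:5].[C-:1]#[O+:7]`

As drawn, from left to right, either reaction is a cheletropic loss of carbon monoxide from a cyclic ketone to a diene.

What stays the same in both reactions is the ring and the set of bonds that change in it. The 4-cyanophenyl member and the formyl member each start from a cyclic ketone with a ring of five carbon atoms. In that ring, C1 carries O7 as its carbonyl oxygen and is bonded to C5, a methylene carbon, and to C8, a stereocentre that bears a methyl group and one hydrogen. C8 is bonded to C9, and C9 is joined to C4 by the ring's double bond. Two bonds break, C8-C1 and C5-C1. C8-C9 rises to a double bond, C4-C5 rises to a double bond, C9-C4 drops to a single bond, and C1-O7 rises to a triple bond. C1 and O7 stay bonded to each other and make up carbon monoxide, one of the two products. The other product is an open-chain diene with the methyl group on C8 and C5 as a methylene end, its C8-C9 double bond drawn trans. The one change between the members is the group on C4. In the 4-cyanophenyl member it is a benzene ring bonded to C4, with a cyano group at the ring position opposite that bond; in the formyl member it is a formyl group, bonded through its carbon. C4 is an end of neither breaking bond. It stands next to C5, which loses its bond to C1, and the group stays on C4 in the diene.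

Gaps of 1.0 kcal/mol or less are left uncalled; a barrier means, for both members, the height above the reactant at its lowest located minimum; the barriers are told in electronic energy, in the gas phase; both levels are asked on one set of geometries, optimised at B3LYP-D3(BJ)/def2-SVP.

The 4-cyanophenyl member's barrier stands at 53.1 kcal/mol and the formyl member's at 49.8 kcal/mol at B3LYP/def2-SVP, a gap of 3.3 kcal/mol with the formyl member as the lower.

The 4-cyanophenyl member comes to a barrier of 52.4 kcal/mol at B3LYP-D3(BJ)/def2-SVP, the formyl member to one of 49.6 kcal/mol: the formyl member has the lower one, by 2.8 kcal/mol.

Set against B3LYP/def2-SVP, B3LYP-D3(BJ)/def2-SVP moves the 4-cyanophenyl member's barrier by -0.7 kcal/mol and the formyl member's by -0.2 kcal/mol: the gap (the formyl member's barrier less the 4-cyanophenyl member's) goes from -3.3 kcal/mol to -2.8 kcal/mol and so moves by 0.5 kcal/mol.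

Over 320 counted pairs, made of 264 reactions of this class, a single barrier moves by a median of 1.0 kcal/mol, the gap of a pair by a median of 0.3 kcal/mol, signs left aside; eight of ten gaps keep within 0.6 kcal/mol; counted over the 129 pairs whose gap is called at B3LYP/def2-SVP: the same order at B3LYP-D3(BJ)/def2-SVP in 110, the other order in none, too close to call in 19; this pair is among those counted.

As for a further pair of this class, take the gap at B3LYP/def2-SVP as the estimate of the gap at B3LYP-D3(BJ)/def2-SVP, usually to within 0.6 kcal/mol; a barrier by itself moves by 1.0 kcal/mol in the median, at least twice as far as a gap (0.3 kcal/mol); what is counted is how the change of level carries through a pair, not the error of either level.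

With 0.5 kcal/mol, the move of this pair's gap lies within the 0.6 kcal/mol that eight of ten keep; the formyl member has the lower barrier at B3LYP/def2-SVP and at B3LYP-D3(BJ)/def2-SVP alike: the order holds.

How often such an estimate holds was counted on some computed cases of the class; for further cases it may hold less often.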